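`CC[N:6](/[CH:9]=[N:2]/CC#N)[C:5](C)=O`

The reactant carries an acetyl group on N6: its carbonyl carbon C5 holds a doubly bonded oxygen and a methyl group, and its third bond runs to N6. The same nitrogen bears an ethyl group and a single bond to C9, the amidine carbon, which also bears one hydrogen. C9 is drawn double-bonded to N2, and N2 has a cyanomethyl group, a methylene carbon that carries the cyano group. The step as drawn is `CC[N:6](/[CH:9]=[N:2]/CC#N)[C:5](C)=O>>CC/[N:6]=[CH:9]/[N:2](CC#N)[C:5](C)=O`. As drawn, from left to right, this step is a 1,3-shift of an acyl group between the two nitrogens of an amidine. The product is again an amidine, with the acetyl group and the cyanomethyl group both on N2 and the ethyl group alone on N6. C9 stands between the two nitrogens, and C5 is the one carbon that changes its nitrogen partner. C5-N2 forms and C5-N6 breaks. N6-C9 rises to a double bond, and C9-N2 drops to a single bond. As its zero a barrier has the reactant at its lowest located minimum; no structure was relaxed in a solvent model: each such model acts on the gas-phase geometries as they are; the level is B3LYP-D3(BJ)/def2-SVP throughout, and the kind of energy is electronic. From the gas phase to a conductor-like polarizable continuum model of acetonitrile this step's barrier goes from 41.0 kcal/mol to 40.1 kcal/mol: a change of -0.9 kcal/mol. Looking at all 86 counted steps of this class, the shift of the barrier has -2.1 kcal/mol as its median and -3.8 kcal/mol to -0.8 kcal/mol as the span of eight in ten; this step belongs to those counted and lies within that span. With a further step of the class in view, the class's rule gives that step's barrier in the conductor-like model of acetonitrile as the one in the gas phase less 2.1 kcal/mol, plus or minus 1.7 kcal/mol, the farthest that the span runs from its median; the margin tells how well the one medium's barrier can stand in for the other's, nothing on the continuum model's accuracy; with 1.7 kcal/mol of margin on 2.1 kcal/mol, eight cases of ten share the sign of the shift, while its size runs from -3.8 kcal/mol to -0.8 kcal/mol. With this step's own numbers the rule reads 41.0 kcal/mol less 2.1 kcal/mol, or 38.9 kcal/mol, and the calculation in the conductor-like model of acetonitrile has 40.1 kcal/mol, so that 1.2 kcal/mol lies between the two, inside the margin; had nothing been taken off, only 0.9 kcal/mol would lie between the two: this step is served better without the rule.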